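Does one of the two new bonds in this five-membered ring get there ahead of the other? I start from the drawing: `CC(=O)[CH:7]=[N+:1]=[N-:6].CC[CH:3]=[S:9]>>CC[C@@H:3]1[N:6]=[N:1][C@H:7](C(C)=O)[S:9]1`. The step drawn here, read from left to right, is a 1,3-dipolar cycloaddition of a diazo compound to a thiocarbonyl group. Partner A is `CC(=O)[CH:7]=[N+:1]=[N-:6]`, which bears N1, N6 and C7, and partner B is `CC[CH:3]=[S:9]`, which bears C3 and S9.

I read the atoms across the arrow. In partner A, C7 carries a carbonyl group and one hydrogen, and it is joined to N1, which is joined to N6. In partner B, C3 carries an ethyl group and one hydrogen, and it is double-bonded to S9. In the product, S9 is bonded to C7 and N6 is bonded to C3, so the ring runs through C3, N6, N1, C7 and S9. Two bonds form, then: C7-S9 and N6-C3. C7-N1 drops to a single bond. S9-C3 drops to a single bond. N1-N6 is drawn double on both sides, and I leave it for now. I put my questions down. How far have the new bonds come at the saddle point? Which partner gives electrons? What does it cost to bend each one into shape?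

By bond order is meant the Wiberg bond order in the IAO basis, by charge the IAO charge, at B3LYP-D3(BJ)/def2-SVP. I go to the saddle point. The reacting atoms form a ring of five atoms at the transition state, and the optimised structure has 2.43 Å for C7-S9 and 2.14 Å for N6-C3 at the transition state. For scale, the product end of the path has C7-S9 measuring 1.84 Å at the product end of the path and N6-C3 measuring 1.47 Å. Back at the transition state, the bond order of C7-S9 at the transition state, 0.35, and that of N6-C3, 0.38, are about the same. The two forming bonds have made 36% of their change in bond order on average at the transition state. I take the two new bonds as a pair: N6-C3 and C7-S9 are about equally far along at the transition state. I follow the pair along the path, and along the path N6-C3 and C7-S9 change together. I place the saddle point next: this is an early transition state, and the path has a single stage. The bonds of the drawing stay in view too. The transition state has a C7-N1 bond order of 1.29 at the transition state, an S9-C3 bond order of 1.51 and an N1-N6 bond order of 2.26.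

Now the electrons. Partner A has given up 0.10 e of charge at the transition state, and partner B has taken up 0.10 e of charge at the transition state. On C7 I set -0.28 e on C7 at the reactant end of the path beside -0.17 e on C7 at the transition state.

How high is the step? The level is ωB97M-V/def2-TZVP//B3LYP-D3(BJ)/def2-SVP in the gas phase and the energies are given in electronic energy, unless something else is named; a barrier is counted from the complex of the two partners. The calculation gives a barrier in electronic energy above the complex of the two partners at ωB97M-V/def2-TZVP//B3LYP-D3(BJ)/def2-SVP in the gas phase that comes to 14.3 kcal/mol.

Now the cost of bending. The electronic distortion energy of partner B at B3LYP-D3(BJ)/def2-SVP in the gas phase, 6.4 kcal/mol, is smaller than that of partner A, 18.5 kcal/mol. Opposite these costs stands an electronic interaction energy of -21.1 kcal/mol between the two distorted partners at the transition state at B3LYP-D3(BJ)/def2-SVP in the gas phase.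

Where does the step end? The calculation closes it with a -22.4 kcal/mol reaction energy in electronic energy between the minima at the two ends of the path at ωB97M-V/def2-TZVP//B3LYP-D3(BJ)/def2-SVP in the gas phase.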